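Bonds to track in `O=[N+]([O-])c1cccc(C[C:6]#[CH:5])c1.C[B:2](C)[Cl:9]>>C[B:2](C)/[CH:5]=[C:6](/Cc1cccc([N+](=O)[O-])c1)[Cl:9]`: C5-B2 forms, C6-Cl9 forms, B2-Cl9 breaks. C5-C6 is drawn as a triple bond on the left and a double bond on the right. As drawn, from left to right, this step is a haloboration of an alkyne, boron and the halogen adding to one side over four centres.

Reading the partners: the alkyne is terminal. C5 carries the hydrogen, and C6 carries a methylene that links it to a benzene ring, which has a nitro group meta to that methylene. The boron partner is simple: B2 holds two methyl groups and Cl9. In the product B2 keeps its methyl groups and is bonded to C5, while Cl9 has moved across to C6. C5 keeps its hydrogen. The nitro group, the ring and the methylene come through as drawn.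

Note to self: this is one saddle point, but "the barrier" only becomes a number once I say how it is counted. So, the questions for this step. How high is the saddle point above the two separated molecules? How far does that figure move when the same structures are scored by other methods? What happens to it once a continuum medium surrounds the molecules?

Convention for these notes: here the level is ωB97M-V/def2-TZVP//B3LYP-D3(BJ)/def2-SVP in the gas phase, energies are told in electronic energy and a barrier is measured from the separated molecules, save where something else is named. With that fixed, the step faces a 15.5 kcal/mol barrier above the separated molecules, in electronic energy at ωB97M-V/def2-TZVP//B3LYP-D3(BJ)/def2-SVP in the gas phase.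

Now keep every structure as it is and change only the method that scores it. On the geometries optimised at B3LYP-D3(BJ)/def2-SVP, the saddle point's and those of the minima on both sides, the barrier in electronic energy above the separated molecules in the gas phase comes to 11.2 kcal/mol at B3LYP-D3(BJ)/def2-SVP, 10.8 kcal/mol at B3LYP-D3(BJ)/6-31G(d), 18.5 kcal/mol at M06-2X/def2-TZVP, 11.8 kcal/mol at PBE0-D3(BJ)/def2-TZVP and 15.5 kcal/mol at ωB97M-V/def2-TZVP. Five numbers, one saddle point, each belonging to its own method.

The reference for the next comparisons is the level that produced the geometries. Taking them one at a time, set against B3LYP-D3(BJ)/def2-SVP, M06-2X/def2-TZVP//B3LYP-D3(BJ)/def2-SVP raises the barrier, counted from the separated molecules, by 7.3 kcal/mol; both barriers are in electronic energy in the gas phase. Next, set against B3LYP-D3(BJ)/def2-SVP, B3LYP-D3(BJ)/6-31G(d)//B3LYP-D3(BJ)/def2-SVP moves the barrier, counted from the separated molecules, by 0.4 kcal/mol: the two values count as about the same; both barriers are in electronic energy in the gas phase. And the remaining one: set against B3LYP-D3(BJ)/def2-SVP, PBE0-D3(BJ)/def2-TZVP//B3LYP-D3(BJ)/def2-SVP moves the barrier, counted from the separated molecules, by 0.6 kcal/mol: the two values count as about the same; both barriers are in electronic energy in the gas phase.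

The medium goes last. There are two solvents here, each handled by two continuum models, so four entries to note. One solvent, first model: going from the gas phase to a conductor-like polarizable continuum model of acetonitrile at B3LYP-D3(BJ)/def2-SVP, in electronic energy, lowers the barrier, counted from the separated molecules, by 2.7 kcal/mol. Same solvent, second model: going from the gas phase to the SMD (solvation model based on density) continuum model of acetonitrile at B3LYP-D3(BJ)/def2-SVP, in electronic energy, lowers the barrier, counted from the separated molecules, by 2.8 kcal/mol. Other solvent, first model: going from the gas phase to a conductor-like polarizable continuum model of toluene at B3LYP-D3(BJ)/def2-SVP, in electronic energy, lowers the barrier, counted from the separated molecules, by 1.3 kcal/mol. Other solvent, second model: going from the gas phase to the SMD (solvation model based on density) continuum model of toluene at B3LYP-D3(BJ)/def2-SVP, in electronic energy, moves the barrier, counted from the separated molecules, by 0.9 kcal/mol: the two values count as about the same.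

That leaves the far end of the path, where the vinyl chloride carrying boron on C5 stands as the product.

The step has a -9.2 kcal/mol reaction energy between the minima at the two ends of the path, in electronic energy at B3LYP-D3(BJ)/def2-SVP in the gas phase. The path ends with a -7.6 kcal/mol reaction energy between the minima at the two ends of the path, in electronic energy at ωB97M-V/def2-TZVP//B3LYP-D3(BJ)/def2-SVP in the gas phase.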